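`C[C@H:4]1[O:5][C:6](=O)[CH2:3][CH:2]=[C:8]1c1cccc(C#N)c1`

Take C3-C6 and C4-O5, the two bonds to watch in this reaction: `C[C@H:4]1[O:5][C:6](=O)[CH2:3][CH:2]=[C:8]1c1cccc(C#N)c1>>C/[CH:4]=[C:8](\c1cccc(C#N)c1)[CH:2]=[CH2:3].O=[C:6]=[O:5]`. The step drawn here, read from left to right, is a retro-hetero-Diels-Alder loss of carbon dioxide from a 3,6-dihydro-2-pyranone to a diene.

Which bonds go, and what takes their place? The two bonds that break are C3-C6 and C4-O5, and both lie in the ring. Nothing new joins two atoms that were apart: every other change is a change of bond order between atoms already bonded.

Let us walk around the reactant, `C[C@H:4]1[O:5][C:6](=O)[CH2:3][CH:2]=[C:8]1c1cccc(C#N)c1`. It is a six-membered ring of five carbons and one oxygen, a cyclic ester. Start at C6, the carbonyl carbon: it carries a doubly bonded oxygen, and it is bound to the ring oxygen O5 and to the methylene carbon C3. From C3 you go to C2, which bears one hydrogen and is joined by the ring's double bond to C8. C8 carries the aryl group, a phenyl ring with a cyano group in the meta position, and it is bound onward to C4. C4 is bonded back to O5; it bears a methyl group and one hydrogen, and it is a stereocentre as drawn.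

What happens to these atoms? C6 departs with O5 and its carbonyl oxygen. O5-C6 rises to a double bond, and the fragment that departs is carbon dioxide, `O=C=O`. The four carbons that stay, C3, C2, C8 and C4, make up a chain. In that chain C3-C2 rises to a double bond, C8-C4 rises to a double bond, and C2-C8 drops to a single bond. The result is the diene `C=C/C(=C/C)c1cccc(C#N)c1`.

Where do the groups end up? The aryl group stays on C8, an inner carbon of the diene, and the methyl group stays on C4, at one end of it. The other end, C3, is a methylene end. And what stands at the two breaking bonds? C3-C6 joins a methylene carbon to the carbonyl carbon. C4-O5 joins the carbon with the methyl group to the ring oxygen, and that carbon stands next to C8 with its aryl group.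

Energies are electronic, at B3LYP-D3(BJ)/def2-SVP in the gas phase, counted from the minimum at the reactant end of the path; how far a bond has come means the share made of its change in Wiberg bond order between the path's two ends. This step's barrier is 37.0 kcal/mol and its reaction energy +0.8 kcal/mol. The saddle point in numbers: C3-C6 1.77 Å (bond order 0.61) and C4-O5 2.20 Å (bond order 0.26). There the two breaking bonds have come 54% of their way on the mean; in its class, 409 steps computed alike, the median is 53% and eight of ten lie between 50% and 56%: this step lies inside that span. Of these steps the half with a reaction energy of -0.4 kcal/mol or under has its saddle points at a median of 53%, the other half at 54%: within a point of each other: in this class the two halves do not part; this step is of the half with the higher reaction energies. The 87 classes computed alike, cut in three by their median reaction energies: in the most downhill third (-107.9 kcal/mol to -31.5 kcal/mol) the classes' saddle points lie at a median of 27%, in the middle third at 39%, in the third at the uphill end (-9.5 kcal/mol to +39.7 kcal/mol) at 51%; this step's class, at -0.4 kcal/mol, is of the last third; for related steps textbooks know this direction, the more downhill the earlier the saddle point, as the Hammond postulate. In 0 of every 100 steps of this step's class the bond that stands in C3-C6's place is further along at the saddle point than the one in C4-O5's, in 100 the other way round; in 0 the two are level or no call can be made; in this step C4-O5 is the further along. On a next step of this step's class allow for 3 points to either side of the class's median: eight of ten or more of its steps lie within that.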